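On seeing the two structures, the forecaster thought of an ene reaction running through one ring of six reacting atoms. The structures themselves are `N/[CH:5]=[CH:2]\[CH3:4]` and `[H]/N=N/[N:7]=[CH2:3]`, and partner A is `[CH3:4]/[CH:2]=[CH:5]\N`, which bears C2, C4, C5 and H4, and partner B is `[H]/N=N/[N:7]=[CH2:3]`, which bears C3 and N7. Read off the drawings, the methyl carbon C4 hands over H4, so that C4-H4 breaks and H4-C3 forms, while C5-N7 forms as the new link between the two molecules. The product is `[H]/N=N/[N:7]([CH3:3])[CH:5](N)[CH:2]=[CH2:4]`. In it C4-C2 rises to a double bond, C5-C2 drops to a single bond, and C3-N7 drops to a single bond.

The forecaster reasoned that three bond changes within one cyclic arrangement should give a single transition state with all three changes partly advanced. It reasoned that the amino group on C5 would make C2 the electron-rich end of the enamine, so that the polarity of partner A should line up poorly with the imine nitrogen. The forecaster concluded that the step would go without the charge-transfer stabilisation of a well-matched polar pairing and would behave like a largely neutral process. The azo group of partner B was expected to withdraw density, and the forecaster thought that this would make C3 a willing acceptor of hydrogen and ease the cost somewhat. The forecaster assumed that losing the conjugation in both partners would cost some energy, while the two new sigma bonds would pay some back. From this balance it guessed a barrier above the complex of the two partners. For the geometry, the forecaster held that transition states of this kind should lie near the midpoint of the path. It expected C4-H4 to be stretched partway, and it expected C5-N7 to be still long, since the forecaster thought that carbon-nitrogen bond formation would trail the hydrogen shift.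

Geometry comes next. The calculation places the saddle point at lengths of 1.35 Å for H4-C3 and 2.38 Å for C5-N7 and 1.43 Å for C4-H4 at the transition state. The ends of the path supply the references for these lengths: the calculation gives C4-H4 at 1.10 Å at the reactant end of the path, and C5-N7 at 1.49 Å at the product end of the path. For what follows, bond orders are Wiberg bond orders in the IAO basis and charges are IAO charges, at B3LYP-D3(BJ)/def2-SVP. By that count, C4-H4 has made 56% of its change in bond order at the transition state, and C5-N7 has made 20% of its change in bond order. As for the sequence, along the path C5-N7 lags behind C4-H4. The flow of charge between the molecules is also given: partner A has given up 0.35 e of charge at the transition state. By this measure the step is more polar than the largely neutral process that the forecaster expected.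

For the energies a convention is needed: unless something else is named, an energy here is an electronic energy at M06-2X/def2-TZVP on geometries from B3LYP-D3(BJ)/def2-SVP in the gas phase, and a barrier is counted from the complex of the two partners. The calculation gives a barrier of 36.7 kcal/mol in electronic energy above the complex of the two partners at M06-2X/def2-TZVP//B3LYP-D3(BJ)/def2-SVP in the gas phase. The step ends with a reaction energy of -16.4 kcal/mol in electronic energy between the minima at the two ends of the path at M06-2X/def2-TZVP//B3LYP-D3(BJ)/def2-SVP in the gas phase.

The verdicts can now be taken item by item. On the height of the climb, the blind forecast of 27.0 kcal/mol for the barrier in electronic energy above the complex of the two partners at M06-2X/def2-TZVP//B3LYP-D3(BJ)/def2-SVP in the gas phase came out 9.7 kcal/mol too low. On the bond to the migrating hydrogen, the blind forecast of 1.36 Å for C4-H4 at the transition state came out 0.07 Å too short, which counts as a hit. On the new link between the two molecules, the forecast of 2.05 Å for C5-N7 came out 0.33 Å too short. On the place of the saddle point along the path, the blind forecast that the transition state would be central holds: the transition state is central.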